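Which bonds change in the step `C=C[C:1]#[N+:6][O-:8].O=C1CCC[CH:4]=[C:5]1F>>C=C[C:1]1=[N:6][O:8][C@@:5]2(F)C(=O)CCC[C@@H:4]12`, and what is its barrier? In the first molecule, C1 carries a vinyl group and stands at one end of the chain C1, N6, O8: a triple bond joins C1 to N6, N6 bears the positive formal charge, and O8, singly bonded to N6, bears the negative one. The second molecule is a six-membered ring ketone with one carbon-carbon double bond in the ring, C4-C5. C5 carries a fluorine atom and is bonded directly to the carbonyl carbon. C4 carries one hydrogen and is bonded to one of the three methylene groups that link it round to the carbonyl carbon.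

As drawn, from left to right, this step is a 1,3-dipolar cycloaddition of a nitrile oxide to an alkene.

Two bonds form: C1-C4 joins the carbon end of the chain to the ring carbon bearing hydrogen, and O8-C5 joins the oxygen end to the ring carbon bearing fluorine. C4-C5 drops to a single bond, and C1-N6 is a double bond in the product. At the saddle point C1, C4, C5, O8 and N6 form a ring of five atoms. In the product, a new ring holding the C1-N6 double bond is fused to the six-membered ring along C4-C5, and N6 and O8 carry no formal charge. C5 now bears fluorine, O8, the carbonyl carbon and C4. C4 bears its hydrogen, C1, C5 and a ring methylene group. C1 keeps its vinyl group, and both C4 and C5 are drawn as stereocentres.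

Geometries from B3LYP-D3(BJ)/def2-SVP; on them electronic energies in the gas phase, barriers from the separated molecules. This step's barrier reads 16.9 kcal/mol at B3LYP/def2-SVP and 8.7 kcal/mol at B3LYP-D3(BJ)/def2-SVP, a move by -8.2 kcal/mol. Over 1,453 steps of the class, computed alike, that change has a median of -7.7 kcal/mol; its middle eight tenths run from -9.1 kcal/mol to -6.3 kcal/mol: this step lies inside that span. For a next step of this class computed alike: add the class's median to the barrier at B3LYP/def2-SVP and allow for 1.4 kcal/mol: so near the sum came to the barrier at B3LYP-D3(BJ)/def2-SVP in eight of ten or more of these steps. On this step itself 16.9 kcal/mol with the median added gives 9.2 kcal/mol, 0.5 kcal/mol from the 8.7 kcal/mol at B3LYP-D3(BJ)/def2-SVP: within that allowance.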